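`N#Cc1ccc(-c2ccc[c:7](-[c:3]3[n:2][o:1][c:9](=O)[o:6]3)c2)cc1`

Which bonds change when this ring gives up carbon dioxide, and how high is the barrier of that step?

Let us begin with the groups around the reacting atoms. C7 is a carbon of a benzene ring, and it carries the heterocycle through C3. The same benzene ring carries a second benzene ring in the position meta to C7, and that second ring has a cyano group para to its point of attachment. Neither that ring nor its cyano group holds a labelled atom.

Here is the step with its labels: `N#Cc1ccc(-c2ccc[c:7](-[c:3]3[n:2][o:1][c:9](=O)[o:6]3)c2)cc1>>N#Cc1ccc(-c2ccc[c:7]([N:2]=[C:3]=[O:6])c2)cc1.O=[C:9]=[O:1]`.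

The step drawn here, read from left to right, is a loss of carbon dioxide from a dioxazolone to an isocyanate (the Lossen type).

The heterocycle of the reactant is a five-membered ring. Going round it from C3 we meet N2, O1, C9 and O6, and O6 closes back onto C3. C3 has three neighbours: C7, N2 and O6, with a double bond to N2. C9 stands between O1 and O6 and carries an unlabelled carbonyl oxygen outside the ring.

C7-C3 breaks, and the benzene ring parts from C3. N2-O1 breaks and opens the heterocycle; C9-O6 breaks as well, which divides it into two fragments. C7-N2 forms, and it places the benzene ring on nitrogen. C3-O6 rises to a double bond, which gives C3 two double bonds, one to N2 and one to O6, and N2 now bears C7 and C3 alone. O1-C9 rises to a double bond, and C9 leaves with O1 and its carbonyl oxygen as carbon dioxide.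

Both barriers are electronic energies in the gas phase, counted from the reactant at its lowest located minimum, on geometries from B3LYP-D3(BJ)/def2-SVP. This step's barrier is 42.3 kcal/mol at B3LYP-D3(BJ)/def2-SVP and 37.9 kcal/mol at B3LYP-D3(BJ)/def2-TZVP: it moves by -4.4 kcal/mol. In its class, 132 steps computed alike, the same change comes to -3.9 kcal/mol in the median and to between -4.5 kcal/mol and -3.1 kcal/mol in eight of ten: this step lies inside that span. In eight of ten or more of these steps the class's median, added to the barrier at B3LYP-D3(BJ)/def2-SVP, gave the barrier at B3LYP-D3(BJ)/def2-TZVP to within 0.8 kcal/mol: on a next step of the class computed alike allow for that much. Tried on this step: 38.4 kcal/mol expected, 37.9 kcal/mol found at B3LYP-D3(BJ)/def2-TZVP: off by 0.5 kcal/mol, inside the allowance. B3LYP-D3(BJ)/def2-TZVP puts this step's barrier too low: on the same geometries ωB97M-V/def2-TZVP gives 45.0 kcal/mol.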